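Bonds to track in `CC(C)(C)[C:8]1=[C:3](C(F)(F)F)[N:4](C)[C:2](=[O:5])[C:7]1=O>>CC(C)(C)[C:8](=[C:7]=O)/[C:3](C(F)(F)F)=[N:4]/C.[C-:2]#[O+:5]`: N4-C2 and C2-C7 are the two that break, and no pair of atoms unconnected on the left is joined on the right.

The step drawn here, read from left to right, is a loss of carbon monoxide from a pyrrole-2,3-dione to an imidoylketene.

The reactant, `C[N:4]1[C:2](=[O:5])[C:7](=O)[C:8](C(C)(C)C)=[C:3]1C(F)(F)F`, is one five-membered ring of C2, C7, C8, C3 and N4. N4-C2 is the ring's amide bond, and C2-C7 joins two neighbouring carbonyl carbons: C2 carries O5, and C7 carries the other oxygen. Both breaking bonds end at C2, so that one carbon leaves the ring whole, taking O5 with it. The product side has two molecules. The small one, `[C-:2]#[O+:5]`, is carbon monoxide, made of C2 and O5 alone. The open-chain one, `C/[N:4]=[C:3](/[C:8](=[C:7]=O)C(C)(C)C)C(F)(F)F`, has an imine at N4 and a ketene at C7.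

With C2 gone, the remaining ring atoms rearrange their double bonds. N4-C3 rises to a double bond, C7-C8 rises to a double bond, and C8-C3 drops to a single bond. C2-O5 is drawn double in the ring and triple in the free molecule, with a formal negative charge on C2 and a formal positive charge on O5. Those are the only formal charges on either side.

C8 carries a tert-butyl group, C3 a trifluoromethyl group and N4 a methyl group. The imine is drawn with a defined geometry: the methyl group on N4 stands trans to C8 across N4-C3.

The class is one in which one molecule becomes two; geometries, harmonic frequencies and energies are all computed at B3LYP-D3(BJ)/def2-SVP in the gas phase; both reaction energies are differences between the separate, relaxed molecules of the two sides, product side less reactant side; free energies are for ideal gases at 298.15 K, each species at 1 atm.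

A correction of -15.8 kcal/mol leads from this step's reaction energy of 34.6 kcal/mol in electronic energy to 18.8 kcal/mol in free energy.

The entropy term alone comes to -12.4 kcal/mol: two molecules move and turn freely where one did, and what was vibration is now free motion; the remaining -3.4 kcal/mol of the correction comes from zero-point energy and thermal enthalpy.

Across all classes, over 8,144 computed steps in which one molecule becomes two (none larger than 24 non-hydrogen atoms), the correction has a median of -15.1 kcal/mol, and four in five lie between -17.1 kcal/mol and -13.3 kcal/mol; for a similar step of a class not counted here: take 15.1 kcal/mol off its electronic reaction energy; margin 2.0 kcal/mol. The margin is too narrow for some kinds of splitting, though, which take off about 18 kcal/mol.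

Among 226 counted steps of this class the median correction is -16.5 kcal/mol; -17.0 kcal/mol to -15.8 kcal/mol holds four in five; this step's own correction lies at the upper end of that range.

For a further step of the class: take 16.5 kcal/mol off its electronic reaction energy to obtain the one in free energy; margin 0.7 kcal/mol (how far that range reaches from its median); such a margin covers the correction alone and says nothing of how accurate either reaction energy is.

On this step the coarser rule gives 19.5 kcal/mol against 18.8 kcal/mol computed: 0.7 kcal/mol apart, inside the coarser rule's margin of 2.0 kcal/mol.

By the class's rule the estimate is 34.6 kcal/mol less 16.5 kcal/mol, or 18.1 kcal/mol: a gap of 0.7 kcal/mol to the computed 18.8 kcal/mol, inside that rule's margin of 0.7 kcal/mol; the two estimates are equally close. On the same geometries the more reliable ωB97M-V/def2-TZVP gives this step an electronic reaction energy of +24.1 kcal/mol.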